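Which bonds are made and broken between the labelled atoms in `F[C:5]([CH:1]=[CH2:9])=[CH2:7].C1CC1[CH:2]=[O:3]>>F[C:5]1=[CH:1][CH2:9][C@H:2](C2CC2)[O:3][CH2:7]1`?

As drawn, from left to right, this step is a hetero-Diels-Alder reaction of a diene with a heterodienophile.

Two bonds have to be made: C9-C2 joins one methylene end of the diene to the carbonyl carbon, and C7-O3 joins the other methylene end to the carbonyl oxygen. The diene `[CH2:9]=[CH:1][C:5](=[CH2:7])F` is an open chain of four carbons, C7, C5, C1 and C9, drawn with double bonds at C5-C7 and C9-C1; C5 bears the fluorine and C1 a hydrogen. The heterodienophile `[O:3]=[CH:2]C1CC1` is cyclopropanecarbaldehyde: C2 bears a hydrogen and the cyclopropyl group, and its double bond runs to O3. In the same step C2-O3 drops to a single bond, C9-C1 drops to a single bond and C5-C7 drops to a single bond, while C1-C5 rises to a double bond. The product `F[C:5]1=[CH:1][CH2:9][C@H:2](C2CC2)[O:3][CH2:7]1` has a new six-membered ring of five carbons and one oxygen, and C2 is now a stereocentre, bearing O3, C9, a hydrogen and the cyclopropyl group.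

One level throughout, B3LYP-D3(BJ)/def2-SVP, geometries and harmonic frequencies included; 298.15 K, ideal gases at 1 atm each; in this class two molecules meet at the saddle point; each barrier is taken from the separated molecules. The Gibbs free energy of activation is the electronic barrier plus the changes in zero-point energy and thermal enthalpy, plus the entropy term, which is minus the temperature times the change in entropy. In electronic energy the barrier is 27.6 kcal/mol, in free energy 42.2 kcal/mol: this step's correction comes to +14.6 kcal/mol. +13.9 kcal/mol is the entropy term by itself: where two molecules moved and turned freely, one unit does so at the saddle point, and the rest has become vibration. Four in five of 630 counted steps of the class show a correction from +14.2 kcal/mol to +15.9 kcal/mol, median +15.1 kcal/mol; this step's correction lies inside that range. With 15.1 kcal/mol added, the electronic barrier met the barrier in free energy within 0.9 kcal/mol in at least four of five counted steps; the same serves for a further step of the class. Tried on this step: 27.6 kcal/mol and 15.1 kcal/mol add up to 42.7 kcal/mol; the calculation gives 42.2 kcal/mol: 0.5 kcal/mol off, inside the margin.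

How often such an estimate holds was counted on some computed cases of the class; for further cases it may hold less often.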